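In `CCC[C:2]1=[CH:9][C@:8](C)([C:5](C)=O)[CH:6]=[CH:4]1>>CCC[C:2]1=[CH:4][CH:6]=[C:8](C)[C@H:9]1[C:5](C)=O` one bond has to be made, C5-C9, and one has to be broken, C5-C8. As drawn, from left to right, this step is a [1,5]-sigmatropic shift of an acyl group around a cyclopentadiene ring. Reading the drawing as a synthetic chemist, I see a five-membered carbon ring, with C2 carrying the propyl chain. C8 starts out holding a methyl group and the acetyl group, whose carbonyl carbon is C5. On the product side C8 keeps the methyl group, and C9 holds the acetyl group and a hydrogen. The ring double bonds have to reorganise too. C9-C2 drops to a single bond and C4-C6 drops to a single bond. C8-C6 rises to a double bond and C2-C4 rises to a double bond.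

The saddle point between these two structures and the minima on both sides were optimised at B3LYP-D3(BJ)/def2-SVP, and every other level here is a single point on those geometries. Two questions are open for anyone planning around this step. How high is the barrier to carrying C5 from C8 over to C9? And how much does that answer depend on the level chosen?

The setting, unless another is named: electronic energy, B3LYP-D3(BJ)/def2-SVP, the gas phase, with a barrier measured from the reactant at its lowest located minimum. The calculation gives the step a barrier of 25.7 kcal/mol in electronic energy above the reactant at its lowest located minimum at B3LYP-D3(BJ)/def2-SVP in the gas phase. The overall change comes to a reaction energy of -2.9 kcal/mol in electronic energy between the reactant and the product, each at its lowest located minimum at B3LYP-D3(BJ)/def2-SVP in the gas phase.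

Start with the basis set, leaving the functional alone. That switch brings a barrier of 26.9 kcal/mol in electronic energy above the reactant at its lowest located minimum at B3LYP-D3(BJ)/def2-TZVP//B3LYP-D3(BJ)/def2-SVP in the gas phase. The overall change now stands at a reaction energy of -2.7 kcal/mol in electronic energy between the reactant and the product, each at its lowest located minimum at B3LYP-D3(BJ)/def2-TZVP//B3LYP-D3(BJ)/def2-SVP in the gas phase. Set against B3LYP-D3(BJ)/def2-SVP, B3LYP-D3(BJ)/def2-TZVP//B3LYP-D3(BJ)/def2-SVP raises the barrier, counted from the reactant at its lowest located minimum, by 1.2 kcal/mol; both barriers are in electronic energy in the gas phase.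

Three more functionals share that basis set, and I take them one at a time. The first of them assigns the step a barrier of 25.9 kcal/mol in electronic energy above the reactant at its lowest located minimum at PBE0-D3(BJ)/def2-TZVP//B3LYP-D3(BJ)/def2-SVP in the gas phase. For the overall change it has a reaction energy of -2.7 kcal/mol in electronic energy between the reactant and the product, each at its lowest located minimum at PBE0-D3(BJ)/def2-TZVP//B3LYP-D3(BJ)/def2-SVP in the gas phase. Set against B3LYP-D3(BJ)/def2-SVP, PBE0-D3(BJ)/def2-TZVP//B3LYP-D3(BJ)/def2-SVP moves the barrier, counted from the reactant at its lowest located minimum, by 0.2 kcal/mol: the two values count as about the same; both barriers are in electronic energy in the gas phase.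

The second of the three assigns the saddle point a barrier of 27.9 kcal/mol in electronic energy above the reactant at its lowest located minimum at M06-2X/def2-TZVP//B3LYP-D3(BJ)/def2-SVP in the gas phase. Its entry for the overall change is a reaction energy of -2.2 kcal/mol in electronic energy between the reactant and the product, each at its lowest located minimum at M06-2X/def2-TZVP//B3LYP-D3(BJ)/def2-SVP in the gas phase. Set against B3LYP-D3(BJ)/def2-SVP, M06-2X/def2-TZVP//B3LYP-D3(BJ)/def2-SVP raises the barrier, counted from the reactant at its lowest located minimum, by 2.2 kcal/mol; both barriers are in electronic energy in the gas phase.

The third of the three puts the step at a barrier of 29.5 kcal/mol in electronic energy above the reactant at its lowest located minimum at ωB97M-V/def2-TZVP//B3LYP-D3(BJ)/def2-SVP in the gas phase. The overall change there is a reaction energy of -1.9 kcal/mol in electronic energy between the reactant and the product, each at its lowest located minimum at ωB97M-V/def2-TZVP//B3LYP-D3(BJ)/def2-SVP in the gas phase. Set against B3LYP-D3(BJ)/def2-SVP, ωB97M-V/def2-TZVP//B3LYP-D3(BJ)/def2-SVP raises the barrier, counted from the reactant at its lowest located minimum, by 3.8 kcal/mol; both barriers are in electronic energy in the gas phase.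

The final level changes both functional and basis set. This single point gives the step a barrier of 29.1 kcal/mol in electronic energy above the reactant at its lowest located minimum at ωB97X-D/6-311+G(d,p)//B3LYP-D3(BJ)/def2-SVP in the gas phase. Its overall change stands at a reaction energy of -2.9 kcal/mol in electronic energy between the reactant and the product, each at its lowest located minimum at ωB97X-D/6-311+G(d,p)//B3LYP-D3(BJ)/def2-SVP in the gas phase. Set against B3LYP-D3(BJ)/def2-SVP, ωB97X-D/6-311+G(d,p)//B3LYP-D3(BJ)/def2-SVP raises the barrier, counted from the reactant at its lowest located minimum, by 3.4 kcal/mol; both barriers are in electronic energy in the gas phase.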